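`COc1ccc[nH:9][c:7]1=[O:1].[OH2:4]`

We begin with a six-membered ring that bears a methoxy group. N9 in that ring carries H9, and its neighbour C7 carries O1 as a carbonyl oxygen. C7 also sits beside the ring carbon with the methoxy group. Next to this molecule we draw one water, with O4 and H4 as its reacting atoms. The whole step on the board is `COc1ccc[nH:9][c:7]1=[O:1].[OH2:4]>>COc1ccc[n:9][c:7]1[OH:1].[OH2:4]`. The step drawn here, read from left to right, is a tautomerisation by a 1,3-proton shift over one relay molecule.

Reading across the arrow, H9 leaves N9 and lands on O4, and H4 leaves O4 and lands on O1. Two bonds form, H9-O4 and O1-H4. Two bonds break, H9-N9 and O4-H4. C7-O1 drops to a single bond, and O1 ends as a hydroxyl oxygen on C7. On the right, then, N9 carries no hydrogen, and O4 is again the oxygen of a water molecule, now holding the former H9 in place of H4. Each hydrogen moves between two heteroatoms, and O4 takes part in both transfers. That leaves us four bonds to follow, and several open matters to take in turn as we walk along the path.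

Let us fix two conventions on the board. Unless something else is named, an energy here is an electronic energy at B3LYP-D3(BJ)/ma-def2-SVP (with p functions on hydrogen) in a conductor-like polarizable continuum model of water, and a barrier is counted from the complex of the two partners; the geometries were optimised in that medium too. Charges are IAO charges and bond orders are Wiberg bond orders in the IAO basis.

Now we keep our eyes on the two travelling hydrogens, H9 between N9 and O4, and H4 between O4 and O1. 26% of the way along the stretch of the path in which the bonds change the electronic energy at B3LYP-D3(BJ)/ma-def2-SVP (with p functions on hydrogen) in a conductor-like polarizable continuum model of water lies 4.4 kcal/mol above the complex of the two partners; H9-O4 measures 1.63 Å (bond order 0.13), O1-H4 measures 1.55 Å (0.18), H9-N9 measures 1.04 Å (0.75), O4-H4 measures 1.00 Å (0.70).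

How high does the path go? The calculation gives a 16.2 kcal/mol barrier in electronic energy above the complex of the two partners at B3LYP-D3(BJ)/ma-def2-SVP (with p functions on hydrogen) in a conductor-like polarizable continuum model of water. Beside it we write a 17.4 kcal/mol barrier in electronic energy above the complex of the two partners at ωB97M-V/def2-TZVP//B3LYP-D3(BJ)/ma-def2-SVP (with p functions on hydrogen) in a conductor-like polarizable continuum model of water.

Where does the transition state lie? 55% of the stretch of the path in which the bonds change lies before the transition state. Early or late is judged here by the bond orders: on average the four forming and breaking bonds have come 56% of their way at the transition state (early under 40%, late over 60%), which makes it central; the place on the way, in per cent of the stretch, is a second measure.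

Do the bonds change together or one after the other? Along the path O1-H4 and O4-H4 change together. O1-H4 is half changed at 47% of the stretch of the path in which the bonds change, and O4-H4 is half changed at 48% of that stretch. H9-O4 is half changed at 57% of that stretch, and H9-N9 is half changed at 58% of that stretch. Along the path the bonds change in one stage.

Which bonds have come how far at the transition state? O4-H4 is further along than H9-O4 at the transition state, and at the transition state, H9-O4 is less advanced than O1-H4.

Now we turn to N9 and O4, the two atoms that give up a hydrogen, and read their distances to H9 and H4 once more. 95% of the way along the stretch of the path in which the bonds change the electronic energy at B3LYP-D3(BJ)/ma-def2-SVP (with p functions on hydrogen) in a conductor-like polarizable continuum model of water lies 7.2 kcal/mol above the complex of the two partners; H9-O4 measures 1.00 Å (bond order 0.70), O1-H4 measures 1.00 Å (0.71), H9-N9 measures 1.68 Å (0.18), O4-H4 measures 1.66 Å (0.15). For the step as a whole, the calculation finds a reaction energy in electronic energy between the minima at the two ends of the path at B3LYP-D3(BJ)/ma-def2-SVP (with p functions on hydrogen) in a conductor-like polarizable continuum model of water that comes to 6.3 kcal/mol.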